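`Fc1c(F)c(F)c([N:4]=[N+:8]=[N-:7])c(F)c1F.c1coc([C:6]#[CH:2])c1`

Two bonds have to be made in this step, N4-C6 and N7-C2, and the reaction as drawn breaks none. The reaction is `Fc1c(F)c(F)c([N:4]=[N+:8]=[N-:7])c(F)c1F.c1coc([C:6]#[CH:2])c1>>Fc1c(F)c(F)c(-[n:4]2[n:8][n:7][cH:2][c:6]2-c2ccco2)c(F)c1F`. As drawn, from left to right, this step is a 1,3-dipolar cycloaddition of an azide to an alkyne.

The azide `[N-:7]=[N+:8]=[N:4]c1c(F)c(F)c(F)c(F)c1F` is a chain of three nitrogen atoms, N4, N8 and N7. N4 is the atom attached to the benzene ring, which carries five fluorine atoms. N8 stands in the middle with the formal positive charge, and N7 stands at the free end with the formal negative charge. The alkyne `[CH:2]#[C:6]c1ccco1` has a carbon-carbon triple bond, C6-C2. C6 is attached to the furan ring at the carbon next to its oxygen, and C2 is the terminal carbon, which bears the hydrogen. The two new bonds tie the ends of the nitrogen chain to the two alkyne carbons: N4 to C6 and N7 to C2.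

The product `Fc1c(F)c(F)c(-[n:4]2[n:8][n:7][cH:2][c:6]2-c2ccco2)c(F)c1F` as drawn has a five-membered ring of three nitrogen atoms and two carbon atoms. N4 and C6 are neighbours in that ring, one bearing the fluorinated ring and the other the furan ring. N8-N7 and C6-C2 stay as links of the same ring.

Three matters are open: the place of the transition state on the path, its height, and the order in which the two new bonds change.

Here by bond order is meant the Wiberg bond order in the IAO basis. The setting, unless another is named: electronic energy, B3LYP-D3(BJ)/def2-SVP, the gas phase, with a barrier measured from the complex of the two partners.

Where does the transition state lie? The transition state comes at 27% of the stretch of the path in which the bonds change. The atom pairs to look at there are N4 with C6 and N7 with C2: the point at 27% of the stretch of the path in which the bonds change has an electronic energy at B3LYP-D3(BJ)/def2-SVP in the gas phase of 21.1 kcal/mol above the complex of the two partners, with 2.34 Å for N4-C6 (bond order 0.20), 2.05 Å for N7-C2 (0.36).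

How high does the path stand at that transition state? The calculation finds a barrier that comes to 21.1 kcal/mol above the complex of the two partners, in electronic energy at B3LYP-D3(BJ)/def2-SVP in the gas phase. Beside it stands a barrier that comes to 25.1 kcal/mol above the complex of the two partners, in electronic energy at ωB97M-V/def2-TZVP//B3LYP-D3(BJ)/def2-SVP in the gas phase.

How far have the bond changes come at that transition state? Judged by how far the bond changes have come at the transition state, 22% on average (under 40% early, over 60% late), the transition state is early; the per cent of the stretch says where it lies on the way, which is another measure.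

Do the two new bonds change together or one after the other? Along the path N4-C6 lags behind N7-C2. Taken bond by bond, N7-C2 is half changed at 43% of the stretch of the path in which the bonds change, and N4-C6 is half changed at 62% of that stretch. The path runs in one stage.

The bond to look at next is N4-C6, with N7-C2 beside it: the point at 99% of the stretch of the path in which the bonds change has an electronic energy at B3LYP-D3(BJ)/def2-SVP in the gas phase of 42.0 kcal/mol below the complex of the two partners, with 1.47 Å for N4-C6 (bond order 1.12), 1.37 Å for N7-C2 (1.30).

The point at 99% of that stretch is not the path's end: its energy stands 17.2 kcal/mol above the minimum at the product end of the path. The step has a reaction energy that comes to -59.2 kcal/mol between the minima at the two ends of the path, in electronic energy at B3LYP-D3(BJ)/def2-SVP in the gas phase.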